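We have two bonds to deal with in `CO[C:3](=[CH2:2])[O:1][CH2:6][C:4]#[C:8]c1ccco1>>CO[C:3]([CH2:2][C:8](c1ccco1)=[C:4]=[CH2:6])=[O:1]`: C2-C8 forms, and O1-C6 breaks. Let us read the rest off the board. In the reactant, C3 carries the methoxy group, O1 and a double bond to the methylene end C2, while O1 is tied through C6 to the alkyne carbons C4 and C8, and C8 carries the furan ring. On the product side, C3-O1 rises to a double bond and C2-C3 drops to a single bond, which leaves an ester group. C6-C4 rises to a double bond, and C4-C8, triple in the reactant, is drawn double, so C8, C4 and C6 stand in a row joined by two double bonds. As drawn, from left to right, this step is a propargyl Claisen-type [3,3]-sigmatropic rearrangement to an allene. At the saddle point the reacting atoms form a ring of six atoms: C2, C3, O1, C6, C4 and C8.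

We locate the reactant, the saddle point and the product by optimising at B3LYP-D3(BJ)/def2-SVP, and each other level is a single point on those geometries. Two questions now stand on the board. How high is this saddle point at each level, and how far does each number lie from the one at the level of the geometry? Unless something else is named, barriers are counted from the reactant at its lowest located minimum and given in electronic energy, in the gas phase, at B3LYP-D3(BJ)/def2-SVP.

We start a column with a 21.7 kcal/mol barrier at B3LYP-D3(BJ)/def2-SVP in the gas phase, in electronic energy, above the reactant at its lowest located minimum. The next entry is a 21.9 kcal/mol barrier at B3LYP/6-31G(d)//B3LYP-D3(BJ)/def2-SVP in the gas phase, in electronic energy, above the reactant at its lowest located minimum. Then comes a 27.5 kcal/mol barrier at M06-2X/def2-TZVP//B3LYP-D3(BJ)/def2-SVP in the gas phase, in electronic energy, above the reactant at its lowest located minimum. The column closes with a 22.1 kcal/mol barrier at PBE0-D3(BJ)/def2-TZVP//B3LYP-D3(BJ)/def2-SVP in the gas phase, in electronic energy, above the reactant at its lowest located minimum.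

Now the two ends of the step: where does the product lie against the reactant? A second column opens with a reaction energy of -40.6 kcal/mol at B3LYP-D3(BJ)/def2-SVP in the gas phase, in electronic energy, between the reactant and the product, each at its lowest located minimum. Its next entry is a reaction energy of -39.7 kcal/mol at B3LYP/6-31G(d)//B3LYP-D3(BJ)/def2-SVP in the gas phase, in electronic energy, between the reactant and the product, each at its lowest located minimum. Then we write a reaction energy of -36.9 kcal/mol at M06-2X/def2-TZVP//B3LYP-D3(BJ)/def2-SVP in the gas phase, in electronic energy, between the reactant and the product, each at its lowest located minimum. This column closes with a reaction energy of -40.9 kcal/mol at PBE0-D3(BJ)/def2-TZVP//B3LYP-D3(BJ)/def2-SVP in the gas phase, in electronic energy, between the reactant and the product, each at its lowest located minimum.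

Back to the barriers, and to our second question, taking the levels in the order of the column. Starting at the top, with B3LYP-D3(BJ)/def2-SVP as the reference, B3LYP/6-31G(d)//B3LYP-D3(BJ)/def2-SVP moves the barrier, counted from the reactant at its lowest located minimum, by no more than 0.2 kcal/mol, in electronic energy in the gas phase: the two values count as about the same. Next, with B3LYP-D3(BJ)/def2-SVP as the reference, M06-2X/def2-TZVP//B3LYP-D3(BJ)/def2-SVP gives a barrier, counted from the reactant at its lowest located minimum, that is 5.8 kcal/mol higher, in electronic energy in the gas phase. Finally, with B3LYP-D3(BJ)/def2-SVP as the reference, PBE0-D3(BJ)/def2-TZVP//B3LYP-D3(BJ)/def2-SVP moves the barrier, counted from the reactant at its lowest located minimum, by no more than 0.4 kcal/mol, in electronic energy in the gas phase: the two values count as about the same.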